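`CN(C)C(=O)[c:5]1[c:11]([O:8][CH2:9][CH:10]=[CH2:13])[cH:1][cH:4][cH:12][cH:2]1`

The bonds to account for are C1-C13, which forms, and O8-C9, which breaks, in `CN(C)C(=O)[c:5]1[c:11]([O:8][CH2:9][CH:10]=[CH2:13])[cH:1][cH:4][cH:12][cH:2]1>>CN(C)C(=O)[C:5]1=[CH:2][CH:12]=[CH:4][C@@H:1]([CH2:13][CH:10]=[CH2:9])[C:11]1=[O:8]`. The allyl group leaves O8 through C9 and arrives at the ring carbon C1 through its terminal carbon C13. In the same step, C11-O8 rises to a double bond, C9-C10 rises to a double bond and C10-C13 drops to a single bond. C11, the ring carbon that carried the ether oxygen, ends as a ketone carbon. C1 ends with a hydrogen and the new allyl group on it, and the dimethylamide group stays on C5.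

As drawn, from left to right, this step is a Claisen-type [3,3]-sigmatropic rearrangement of an allyl vinyl or allyl aryl ether, sulfide or amine.

What shape does the saddle point take? The calculation finds a chair: the six atoms of the ring in which the bonds form and break lie roughly as in the chair form of cyclohexane, not as in its boat form.

How high does that saddle point stand? What follows is electronic energy at ωB97M-V/def2-TZVP on geometries from B3LYP-D3(BJ)/def2-SVP in the gas phase, with each barrier counted from the reactant at its lowest located minimum, wherever nothing else is named. On that footing, the step faces a 37.3 kcal/mol barrier at ωB97M-V/def2-TZVP//B3LYP-D3(BJ)/def2-SVP in the gas phase, in electronic energy, above the reactant at its lowest located minimum.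

What does the vibrational energy of the molecule do to this number? Zero-point energy is the vibrational energy that a molecule keeps even at absolute zero. With that term included, the step faces a 35.9 kcal/mol barrier at ωB97M-V/def2-TZVP//B3LYP-D3(BJ)/def2-SVP in the gas phase, in electronic energy with zero-point energy, above the reactant at its lowest located minimum. At B3LYP-D3(BJ)/def2-SVP in the gas phase, electronic energy with zero-point energy in place of electronic energy lowers the barrier, counted from the reactant at its lowest located minimum, by 1.4 kcal/mol.

Where does enthalpy place the saddle point? The computed value is a 35.6 kcal/mol barrier at ωB97M-V/def2-TZVP//B3LYP-D3(BJ)/def2-SVP in the gas phase, in enthalpy, above the reactant at its lowest located minimum. At B3LYP-D3(BJ)/def2-SVP in the gas phase, enthalpy in place of electronic energy lowers the barrier, counted from the reactant at its lowest located minimum, by 1.7 kcal/mol.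

And free energy, in its plain harmonic form? Here the step has a 36.9 kcal/mol barrier at ωB97M-V/def2-TZVP//B3LYP-D3(BJ)/def2-SVP in the gas phase, in free energy (harmonic, 1 atm), above the reactant at its lowest located minimum. At B3LYP-D3(BJ)/def2-SVP in the gas phase, free energy (harmonic, 1 atm) in place of electronic energy moves the barrier, counted from the reactant at its lowest located minimum, by 0.4 kcal/mol: the two values count as about the same.

What does the treatment of the low modes do? With it, the step has a 36.4 kcal/mol barrier at ωB97M-V/def2-TZVP//B3LYP-D3(BJ)/def2-SVP in the gas phase, in free energy (low modes after Grimme, 1 atm), above the reactant at its lowest located minimum. At B3LYP-D3(BJ)/def2-SVP in the gas phase, free energy (low modes after Grimme, 1 atm) in place of electronic energy moves the barrier, counted from the reactant at its lowest located minimum, by 0.9 kcal/mol: the two values count as about the same.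

What remains is the standard state. The harmonic treatment at the other standard state brings a 36.9 kcal/mol barrier at ωB97M-V/def2-TZVP//B3LYP-D3(BJ)/def2-SVP in the gas phase, in free energy (harmonic, 1 M), above the reactant at its lowest located minimum. The low-mode treatment there brings a 36.4 kcal/mol barrier at ωB97M-V/def2-TZVP//B3LYP-D3(BJ)/def2-SVP in the gas phase, in free energy (low modes after Grimme, 1 M), above the reactant at its lowest located minimum.

Where does the step lead?

The path has a reaction energy of 10.6 kcal/mol at ωB97M-V/def2-TZVP//B3LYP-D3(BJ)/def2-SVP in the gas phase, in electronic energy, between the minima at the two ends of the path.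

The step carries a reaction energy of 12.3 kcal/mol at B3LYP-D3(BJ)/def2-SVP in the gas phase, in electronic energy, between the minima at the two ends of the path.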